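On seeing `CC(C)/[CH:9]=[CH:7]\[O:5][CH2:6]/[CH:1]=[CH:4]/C` beside `CC(C)[C@H:9]([C@H:4](C)[CH:1]=[CH2:6])[CH:7]=[O:5]`, the forecaster thought of a rearrangement in which everything happens in a single ring of reacting atoms. The drawn structures show what has to change. The atoms C9, C7, O5, C6, C1 and C4 follow one another along the chain of the reactant. The bond O5-C6 breaks. The bond C9-C4 forms. C7-O5 rises to a double bond, C6-C1 rises to a double bond, C9-C7 drops to a single bond and C1-C4 drops to a single bond. C9 carries the isopropyl group and C4 carries a methyl group, so both ends of the new bond are carbons with an alkyl substituent.

For the barrier, the forecaster weighed two influences of these alkyl groups against each other. It reasoned that substituents on both carbons of the forming bond should make the approach more costly than in an unsubstituted system. It reasoned also that the same groups would stabilise partial positive character on the allyl fragment as the oxygen departs, but it was mistaken about the isopropyl group, since only the methyl group on C4 sits on that fragment. The forecaster expected the two effects to cancel roughly, and it guessed the barrier accordingly.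

For the geometry, the forecaster pictured a somewhat dissociative transition state. It argued that the lone pairs of the oxygen would help the allyl fragment to leave before the new carbon-carbon bond is well made. The breaking bond should then be clearly stretched while the forming bond should still be long. The forecaster thought that the substituents on both termini would lengthen the forming bond further. As to the place of the saddle point along the path, the forecaster expected bond making and bond breaking to stand near their midpoint, and it guessed a central transition state despite the expected release of energy.

In the optimised saddle point the reacting atoms form a ring of six atoms in a chair shape. The forming bond comes out with C9-C4 at 2.44 Å at the transition state, against C9-C4 at 1.57 Å at the product end of the path. The blind forecast of 2.30 Å for C9-C4 at the transition state came out 0.14 Å too short, which counts as a hit. The breaking bond starts with O5-C6 at 1.42 Å at the reactant end of the path, and the saddle point has O5-C6 at 2.02 Å at the transition state. On this second distance, the forecast of 1.95 Å for O5-C6 came out 0.07 Å too short, which counts as a hit.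

How far have the two bonds come at this point? For what follows, the bond orders are of Wiberg's kind, in the IAO basis and the charges are IAO charges, at B3LYP-D3(BJ)/def2-SVP. The calculation finds that C9-C4 stands at 31% of its change in bond order at the transition state and that O5-C6 stands at 62% of its change in bond order. The four bonds that only change their order show a C7-O5 bond order of 1.43, a C6-C1 bond order of 1.45 and a C9-C7 bond order of 1.46, along with a C1-C4 bond order of 1.47. For the pair of forming and breaking bonds, on average the two forming and breaking bonds stand at 47% of their change in bond order. Regarding the position of the saddle point, the blind forecast that the transition state would be central holds: the saddle point is central.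

The energies remain. A word on convention comes with them: what follows is electronic energy at ωB97M-V/def2-TZVP on geometries from B3LYP-D3(BJ)/def2-SVP in the gas phase wherever nothing else is named, with each barrier counted from the reactant at its lowest located minimum. The rearrangement has a reaction energy in electronic energy between the separate, relaxed molecules of the two sides at ωB97M-V/def2-TZVP//B3LYP-D3(BJ)/def2-SVP in the gas phase that comes to -15.3 kcal/mol. The height of the saddle point depends on the functional. One functional yields a barrier of 27.4 kcal/mol in electronic energy above the reactant at its lowest located minimum at B3LYP-D3(BJ)/def2-SVP in the gas phase. Another gives a barrier of 30.2 kcal/mol in electronic energy above the reactant at its lowest located minimum at PBE0-D3(BJ)/def2-TZVP//B3LYP-D3(BJ)/def2-SVP in the gas phase. The reference treatment arrives at a barrier of 33.5 kcal/mol in electronic energy above the reactant at its lowest located minimum at ωB97M-V/def2-TZVP//B3LYP-D3(BJ)/def2-SVP in the gas phase. The blind forecast of 27.0 kcal/mol for the barrier in electronic energy above the reactant at its lowest located minimum at ωB97M-V/def2-TZVP//B3LYP-D3(BJ)/def2-SVP in the gas phase came out 6.5 kcal/mol too low.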